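`[H]/N=[C:3](\[CH:6]=[C:4](C)C)[NH:9]C`

A: Begin with the ring in which the bonds change: at the saddle point the reacting atoms N9, C3, C6 and C4 form a ring of four atoms.

B: Show me the open form.

A: The reactant is `[H]/N=[C:3](\[CH:6]=[C:4](C)C)[NH:9]C`. C3 carries an imine nitrogen, the methylamino nitrogen N9 and the alkene carbon C6. C6 is double-bonded to C4, and C4 bears two methyl groups.

B: And the bond that is made?

A: N9-C4 forms. C4-C6 drops to a single bond. The product is `[H]/N=[C:3]1\[CH-:6][C:4](C)(C)[N@H+:9]1C`, drawn with a positive formal charge on N9 and a negative one on C6.

B: N9 keeps its hydrogen and its methyl group, then, and ends with four bonds. What remains open for me is this. How high is the barrier of the closure? How much does that height move when the functional and the basis set are changed? What does the dispersion term do to it?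

A: A convention comes before any energy: unless something else is named, an energy here is an electronic energy at B3LYP-D3(BJ)/def2-SVP in the gas phase, and a barrier is counted from the minimum at the reactant end of the path. The saddle point and the two minima were optimised there, and the other levels are single points on those geometries.

B: Then the barriers, one level after the other.

A: For the closure the calculation finds that, with the saddle point and the minima on both sides kept as optimised at B3LYP-D3(BJ)/def2-SVP, the barrier in electronic energy above the minimum at the reactant end of the path in the gas phase comes to 58.8 kcal/mol at B3LYP/def2-SVP, 57.9 kcal/mol at ωB97M-V/def2-TZVP and 57.9 kcal/mol at B3LYP-D3(BJ)/def2-SVP.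

B: And the energy of the ring-closed species against the open form?

A: With the functional alone, the calculation gives a reaction energy of 46.5 kcal/mol in electronic energy between the minima at the two ends of the path at B3LYP/def2-SVP//B3LYP-D3(BJ)/def2-SVP in the gas phase. At the geometry's own level it gives a reaction energy of 45.2 kcal/mol in electronic energy between the minima at the two ends of the path at B3LYP-D3(BJ)/def2-SVP in the gas phase. With the other functional and basis set it gives a reaction energy of 42.6 kcal/mol in electronic energy between the minima at the two ends of the path at ωB97M-V/def2-TZVP//B3LYP-D3(BJ)/def2-SVP in the gas phase.

B: Back to the barrier. What is the part of the dispersion term?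

A: The calculation shows that at B3LYP-D3(BJ)/def2-SVP, in electronic energy, the D3(BJ) dispersion term moves the barrier, counted from the minimum at the reactant end of the path, by 0.9 kcal/mol, which counts as about the same.

B: And the change of functional and basis set?

A: According to the calculation, going from B3LYP-D3(BJ)/def2-SVP to ωB97M-V/def2-TZVP//B3LYP-D3(BJ)/def2-SVP, in electronic energy in the gas phase, moves the barrier, counted from the minimum at the reactant end of the path, by 0.1 kcal/mol, which counts as about the same.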